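In `O=[C:9]=[CH2:3].C[Si](C)(C)[CH:1]=[C:6]=O>>C[Si](C)(C)[C@@H:1]1[C:9](=O)[CH2:3][C:6]1=O`, the labels mark four reacting carbons, two in each ketene unit. C3 carries two hydrogens and is double-bonded to C9, which carries an oxygen and no other substituent. C1 carries the trimethylsilyl group and one hydrogen and is double-bonded to C6, which also carries an oxygen. Two bonds form, C3-C6 and C9-C1, and C3-C9 and C1-C6 each drop to a single bond. The product is a four-membered ring with the silyl group on C1, and that ring carbon lies between the two carbonyl carbons C6 and C9. The step drawn here, read from left to right, is a [2+2] cycloaddition of two ketenes to a cyclobutane-1,3-dione.

The forecaster reasoned that the central carbons C6 and C9 should be strongly electrophilic. It reasoned that the silyl group should be mildly electron-donating and should make C1 a better nucleophile. The electronic match between the two partners should therefore be good. The forecaster argued that entropy and the geometry of a crossed approach would still exact a price. For the energy of the whole step, the forecaster reasoned that high-energy ketenes giving strong carbonyls should release a good deal of energy. It expected the four-membered ring and the lost conjugation to offset part of that release.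

On the energies that come next, barriers are counted from the separated molecules; unless something else is named they are given in electronic energy, in the gas phase, at ωB97M-V/def2-TZVP//B3LYP-D3(BJ)/def2-SVP. The calculation assigns this step a 27.0 kcal/mol barrier in electronic energy above the separated molecules at ωB97M-V/def2-TZVP//B3LYP-D3(BJ)/def2-SVP in the gas phase. On the height of this climb, the blind forecast of 29.0 kcal/mol for the barrier in electronic energy above the separated molecules at ωB97M-V/def2-TZVP//B3LYP-D3(BJ)/def2-SVP in the gas phase was 2.0 kcal/mol too high, which counts as a hit. The two sides of the reaction are separated by a reaction energy of -21.9 kcal/mol in electronic energy between the separate, relaxed molecules of the two sides at ωB97M-V/def2-TZVP//B3LYP-D3(BJ)/def2-SVP in the gas phase. The blind forecast of -26.0 kcal/mol for the reaction energy in electronic energy between the separate, relaxed molecules of the two sides at ωB97M-V/def2-TZVP//B3LYP-D3(BJ)/def2-SVP in the gas phase was 4.1 kcal/mol too low.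

The count has a second starting point. From there, the same saddle point stands at a 30.4 kcal/mol barrier in electronic energy above the complex of the two partners at ωB97M-V/def2-TZVP//B3LYP-D3(BJ)/def2-SVP in the gas phase. Counted from the complex of the two partners the barrier in electronic energy at B3LYP-D3(BJ)/def2-SVP in the gas phase is 5.6 kcal/mol higher than counted from the separated molecules. The depth of the complex is no sharp number here: in a double-zeta basis close partners borrow each other's basis functions, and that lowers both the complex and the transition state by a few kcal/mol against the separated molecules.

The level of theory is the next thing to vary, with the geometries left as they are. The barrier in electronic energy above the separated molecules in the gas phase, always with the saddle point and the minima on both sides as optimised at B3LYP-D3(BJ)/def2-SVP, comes to 22.2 kcal/mol at B3LYP-D3(BJ)/def2-SVP, 20.8 kcal/mol at B3LYP-D3(BJ)/6-31G(d), 25.2 kcal/mol at B3LYP-D3(BJ)/def2-TZVP and 27.0 kcal/mol at ωB97M-V/def2-TZVP. Taking the level of the geometry itself as the reference, going from B3LYP-D3(BJ)/def2-SVP to B3LYP-D3(BJ)/6-31G(d)//B3LYP-D3(BJ)/def2-SVP, in electronic energy in the gas phase, lowers the barrier, counted from the separated molecules, by 1.4 kcal/mol. In the other direction, going from B3LYP-D3(BJ)/def2-SVP to B3LYP-D3(BJ)/def2-TZVP//B3LYP-D3(BJ)/def2-SVP, in electronic energy in the gas phase, raises the barrier, counted from the separated molecules, by 3.0 kcal/mol.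

Last comes the medium, treated with two continuum models for each of two solvents. Going from the gas phase to a conductor-like polarizable continuum model of acetonitrile at B3LYP-D3(BJ)/def2-SVP, in electronic energy, lowers the barrier, counted from the separated molecules, by 4.4 kcal/mol, and going from the gas phase to the SMD (solvation model based on density) continuum model of acetonitrile at B3LYP-D3(BJ)/def2-SVP, in electronic energy, lowers the barrier, counted from the separated molecules, by 5.4 kcal/mol. Going from the gas phase to a conductor-like polarizable continuum model of toluene at B3LYP-D3(BJ)/def2-SVP, in electronic energy, lowers the barrier, counted from the separated molecules, by 2.2 kcal/mol, and going from the gas phase to the SMD (solvation model based on density) continuum model of toluene at B3LYP-D3(BJ)/def2-SVP, in electronic energy, lowers the barrier, counted from the separated molecules, by 2.6 kcal/mol.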